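`COC(=O)c1ccc(-[c:3]2[n:4][s:1][c:6](=O)[o:2]2)cc1`

The bonds that have to be made and broken, C3-O2, S1-C6, C3-N4 and C6-O2, all lie in the ring of `COC(=O)c1ccc(-[c:3]2[n:4][s:1][c:6](=O)[o:2]2)cc1>>COC(=O)c1ccc([C:3]#[N+:4][S-:1])cc1.O=[C:6]=[O:2]`. The step drawn here, read from left to right, is a loss of carbon dioxide from a 1,3,4-oxathiazol-2-one to a nitrile sulfide.

The reactant `COC(=O)c1ccc(-[c:3]2[n:4][s:1][c:6](=O)[o:2]2)cc1` holds a five-membered ring, which reads round as C3, N4, S1, C6 and O2 and closes through the bond from O2 back to C3. Two of its bonds have to break, C3-O2 and S1-C6. These two cuts divide the ring into two fragments: C3, N4 and S1 in one, C6 and O2 in the other. The nitrogen-sulfur bond stays in place, and it is what holds S1 to the first fragment. No bond forms here between atoms that are apart in the reactant.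

Beyond the ring, C3 carries a benzene ring, and the methyl ester group stands para to C3 on that benzene ring. This whole aryl part is drawn the same on both sides of the arrow. C6 carries a carbonyl oxygen outside the ring, an atom with no label, and that oxygen leaves with C6.

In the nitrile sulfide `COC(=O)c1ccc([C:3]#[N+:4][S-:1])cc1`, C3-N4 is a triple bond, N4 bears a positive formal charge, and S1 is a terminal atom with a negative formal charge. The other product, `O=[C:6]=[O:2]`, has C6-O2 as a double bond, and C6 bears a second double bond to the former carbonyl oxygen.

Electronic energies in the gas phase, barriers from the reactant at its lowest located minimum; both levels on geometries from B3LYP-D3(BJ)/def2-SVP. 34.1 kcal/mol at B3LYP-D3(BJ)/def2-SVP, 33.6 kcal/mol at B3LYP-D3(BJ)/def2-TZVP: this step's barrier moves by -0.5 kcal/mol between the two. Eight of ten of the 97 steps of its class computed alike show a move between -0.8 kcal/mol and -0.3 kcal/mol, with a median of -0.6 kcal/mol: this step lies inside that span. Add the class's median to a barrier at B3LYP-D3(BJ)/def2-SVP: in eight of ten or more of these steps the sum lay within 0.3 kcal/mol of the barrier at B3LYP-D3(BJ)/def2-TZVP; on a next step of the class allow for as much. Held against this step: the sum, 33.5 kcal/mol, lies 0.1 kcal/mol from the barrier at B3LYP-D3(BJ)/def2-TZVP, 33.6 kcal/mol: inside the allowance. On the same geometries the more reliable ωB97M-V/def2-TZVP gives this step a barrier of 42.1 kcal/mol.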